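The forecaster thought first of the three-membered ring and of what its opening should give back. It reasoned that a product with the ring gone would lie below the reactant, and that the vinyl group newly attached next to the imine would add to that.

What do the structures themselves say? The reactant is `[H]/N=[C:4]1\[CH2:9][C:3]1(O)[CH:2]=C`. Its ring is made of C3, C4 and C9. C4 bears the imine nitrogen outside the ring, C3 bears a hydroxyl group and the vinyl carbon C2, and C9 is a methylene group. The product is `[H]/N=[C:4](/[CH:2]=C)[C:3](O)=[CH2:9]`, an open chain. Between the two pictures C3-C2 breaks, C4-C9 breaks and C4-C2 forms, while C3-C9 rises to a double bond. The reacting atoms C2, C3, C4 and C9 form a ring of four atoms at the saddle point.

What height did the forecaster have in mind? The forecaster argued that loosening two bonds at once should cost something that the driving force could not remove. It thought that the imine nitrogen might take up developing electron density at C4, and that the hydroxyl group might help the emerging enol at C3. The forecaster concluded that the barrier should come out somewhat under that of a plain opening of such a ring.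

What shape did it picture? The forecaster pictured C2 bridging between C3 and C4, and it reasoned that the new bond C4-C2 would still be mostly unformed. It expected C4-C9 to be stretched beyond a normal single bond but not yet severed. The forecaster judged that the need to stretch both bonds would keep the transition state from being early, so it expected a central one.

Where do the atoms stand at the saddle point? The calculation gives 1.75 Å for C3-C2 and 2.47 Å for C4-C9 and 1.90 Å for C4-C2 at the transition state. Of the two bonds to C4, C4-C2 at the transition state, 1.90 Å, is shorter than C4-C9, 2.47 Å.

How far has each bond changed there? A convention is needed here: by bond order is meant the Wiberg bond order in the IAO basis, by charge the IAO charge, at B3LYP-D3(BJ)/def2-SVP on the data set's geometries. The calculation gives a bond order of 0.56 for C3-C2 at the transition state, a bond order of 0.26 for C4-C9 and a bond order of 0.43 for C4-C2. Counted as shares of the whole change, C4-C9 has made 74% of its change in bond order, and C4-C2 has made 40% of its change in bond order. For the bond that the vinyl carbon gives up, C3-C2 has made 44% of its change in bond order. On the ring bond against the new bond: C4-C9 is further along than C4-C2 at the transition state. On the two bonds to the vinyl carbon: C3-C2 and C4-C2 are about equally far along at the transition state. For the bond between C3 and the methylene carbon the calculation gives a bond order of 1.24 for C3-C9 at the transition state. Over all three, the three forming and breaking bonds have made 53% of their change in bond order on average.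

Where does the charge sit? The calculation puts -0.53 e on C9 and 0.24 e on C3.

How high is the saddle point? For the energies one convention applies: unless something else is named, an energy here is an electronic energy at B3LYP-D3/TZVP in the gas phase, and a barrier is counted from the reactant as the data set optimised it on its own. The RGD1 data set reports no path followed from this saddle point at a DFT level; it assigned the saddle point to this reaction with a trained classifier; the energies, at B3LYP-D3/TZVP, are the set's own, and the bond orders and charges are ours, at B3LYP-D3(BJ)/def2-SVP on the set's geometries. The data set lists this step in the opposite direction: the side told here as the reactant is the one that it lists as the product, and the barrier told here is counted from the data set's own energies of the saddle point and of that side.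

The calculation gives a barrier of 67.9 kcal/mol in electronic energy at B3LYP-D3/TZVP in the gas phase (above the reactant as the data set optimised it on its own). For the two sides it gives a -24.8 kcal/mol reaction energy in electronic energy at B3LYP-D3/TZVP in the gas phase (between the molecules of the two sides, each as the data set optimised it on its own). The way back has a reverse barrier of 92.7 kcal/mol in electronic energy at B3LYP-D3/TZVP in the gas phase (above the product as the data set optimised it on its own).

What became of the forecast, item by item? On the barrier: the blind forecast of 38.0 kcal/mol for the barrier in electronic energy at B3LYP-D3/TZVP in the gas phase (above the reactant as the data set optimised it on its own) lies 29.9 kcal/mol under the calculated value. On the breaking ring bond: the blind forecast of 2.05 Å for C4-C9 at the transition state is 0.42 Å shorter than the calculated value. On the forming bond: the forecast of 2.15 Å for C4-C2 is 0.25 Å longer than the calculated value. On the place of the transition state: the blind forecast that the transition state would be central holds: this is a central transition state.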